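A pair for later, the methoxymethyl member and then the methoxy member: `COC[C:7]1=[CH:6][C@H:9](c2ccccc2)[S:3](=O)(=O)[CH2:8]1>>COC[C:7](/[CH:6]=[CH:9]/c1ccccc1)=[CH2:8].O=[S:3]=O` and `CO[C:7]1=[CH:6][C@H:9](c2ccccc2)[S:3](=O)(=O)[CH2:8]1>>CO[C:7](/[CH:6]=[CH:9]/c1ccccc1)=[CH2:8].O=[S:3]=O`. One class holds both reactions shown: taken from left to right as drawn, either one is a cheletropic loss of sulfur dioxide from a 3-sulfolene to a diene.

Same in both: each left-hand side is one molecule, a five-membered ring of one sulfur and four carbons, with a phenyl group on one ring carbon. Going round the ring, S3 carries two oxygens and is bonded to C8 and C9, C9 bears the phenyl group, C6 and C7 share the ring's double bond, and C8 is a methylene. Each right-hand side is two molecules: sulfur dioxide, built on S3, and an open-chain diene. Two bonds break, C9-S3 and C8-S3, and the ring is gone on the right-hand side. C9-C6 rises to a double bond, C7-C8 rises to a double bond, and C6-C7 drops to a single bond. The diene is drawn with C9-C6 trans, and C8 is its terminal methylene.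

The one group that changes sits on C7, on both sides of each reaction. In the methoxymethyl member, a methylene carbon stands between C7 and the oxygen of the group. In the methoxy member, that oxygen is bonded straight to C7. Either way the group is attached to an atom whose bonds change, C7 being part of both C7-C8 and C6-C7, and C8 stands between C7 and S3.

Structures are not part of the comparison: reactants and products are those of B3LYP-D3(BJ)/def2-SVP, and so are the harmonic frequencies; which member has the lower, that is the more negative, reaction energy is said only for differences above 1.0 kcal/mol; a reaction energy is, for both members, the difference between the separate, relaxed molecules of the two sides, left-hand side subtracted from right-hand side; the reaction energies compared come from the single level B3LYP-D3(BJ)/def2-SVP, for the gas phase; free energy is meant at 298.15 K, with each molecule as an ideal gas at 1 atm; where one molecule becomes two, vibration is traded for the free motion of a further molecule, and the entropy so gained puts the reaction energy in free energy below the electronic one. Taken in electronic energy, the reaction energy is 7.2 kcal/mol in the methoxymethyl member's case and 4.4 kcal/mol in the methoxy member's; the methoxy member's reaction energy is the lower of the two, by 2.8 kcal/mol. The reaction energies in free energy are -9.6 kcal/mol (the methoxymethyl member) and -12.2 kcal/mol (the methoxy member), so that the methoxy member lies 2.6 kcal/mol lower. On paper, the methoxy member's reaction forwards and the methoxymethyl member's backwards add up to an exchange, whose energy is the methoxy member's reaction energy less the methoxymethyl member's. From electronic energy to free energy, -16.8 kcal/mol is the shift of the methoxymethyl member's reaction energy and -16.6 kcal/mol that of the methoxy member's; the difference reads -2.8 kcal/mol in electronic energy and -2.6 kcal/mol in free energy and so changes by 0.2 kcal/mol. For 365 pairs from 285 reactions of the class, this change of the kind of energy shifts a reaction energy by 16.4 kcal/mol and the difference within a pair by 0.4 kcal/mol, median sizes; in eight pairs out of ten the difference changes by at most 0.8 kcal/mol; ranking is possible in electronic energy for 269 pairs: in free energy the ranking comes out the same in 248, opposite in none, too close to call in 21; that count includes this pair. In the case of one more pair from this class, take the difference as it stands in electronic energy and use that value in free energy: eight pairs out of ten stay within 0.8 kcal/mol; the lower member stays the lower in 248 of 269 pairs that can be ranked; the 0.4 kcal/mol of a difference compares with 16.4 kcal/mol for a reaction energy on its own: at least double; the 0.8 kcal/mol reflects how the differences scatter, not how accurate the harmonic treatment is. The rule, applied to this pair, misses by 0.2 kcal/mol, within the 0.8 kcal/mol allowed; in electronic energy as in free energy, the lower reaction energy belongs to the methoxy member.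

How often such an estimate holds was counted on some computed cases of the class; for further cases it may hold less often.

B3LYP-D3(BJ)/def2-SVP puts the electronic reaction energies too low: on the same geometries ωB97M-V/def2-TZVP gives +16.2 kcal/mol for the methoxymethyl member and +14.2 kcal/mol for the methoxy member.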